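What is the barrier of this step in two kinds of calculation, where does it stand among steps of its kind, and what do I allow for on a next one?

Start with the groups on the reacting atoms in `[H]/N=[C:2](\C)[C:9](=C)/[CH:3]=[CH:4]\[NH2:7]>>[H]/N=[CH:2]\C.[H]/[N:7]=[CH:4]/[CH:3]=[C:9]=C`: C2 carries a methyl group and an imine nitrogen with its hydrogen, and its neighbour C9 carries a terminal methylene group. The class of this step gathers steps that start from one molecule, drawn from a public data set and recomputed alike, in each of which, as here, a carbon-hydrogen bond forms, a carbon-carbon bond breaks, a hydrogen-nitrogen bond breaks, a carbon-carbon single bond becomes a double bond, a carbon-nitrogen single bond becomes a double bond and a carbon-carbon double bond becomes a single bond. For the class it counts which bonds change and which of them share an atom, nothing else in the molecule; no member has more than 9 non-hydrogen atoms.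

The reactant `[H]/N=[C:2](\C)[C:9](=C)/[CH:3]=[CH:4]\[NH2:7]` is one open chain. C9 is joined to C3, which bears one hydrogen and is doubly bonded to C4, and C4 bears one hydrogen and the amino nitrogen N7. N7 carries two hydrogens, and one of them is H7. That hydrogen passes from nitrogen to carbon: N7-H7 breaks and C2-H7 forms. C2-C9 breaks in the same step, and the one molecule parts into two. Along the chain, N7-C4 rises to a double bond, C3-C4 drops to a single bond and C9-C3 rises to a double bond. At the saddle point the reacting atoms C2, H7, N7, C4, C3 and C9 form a ring of six atoms. In `[H]/N=[CH:2]\C`, C2 now bears the former H7 beside its methyl group. In `[H]/[N:7]=[CH:4]/[CH:3]=[C:9]=C`, N7 keeps one hydrogen and C9 is the central carbon of an allene.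

Gas phase, electronic energies, barriers from the minimum at the reactant end of the path; the geometries come from B3LYP-D3(BJ)/def2-SVP. At B3LYP-D3(BJ)/def2-SVP this step's barrier is 77.4 kcal/mol, at ωB97M-V/def2-TZVP 78.4 kcal/mol: a move by +1.0 kcal/mol. For that change the class's median is +6.8 kcal/mol over 30 steps computed alike; eight of ten lie between +3.5 kcal/mol and +9.2 kcal/mol; this step lies under the lower end of that span. Take the barrier at B3LYP-D3(BJ)/def2-SVP of a next step computed alike and add the median of its class; the barrier at ωB97M-V/def2-TZVP should lie within 3.3 kcal/mol of that: it held in eight of ten or more of these steps. This step's own barriers, 77.4 kcal/mol at B3LYP-D3(BJ)/def2-SVP and 78.4 kcal/mol at ωB97M-V/def2-TZVP, differ by 1.0 kcal/mol; with the median added the sum reads 84.2 kcal/mol and misses by 5.8 kcal/mol: outside the allowance; on this step the median added makes the miss larger, not smaller. This step belongs to the 30 steps counted.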